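`C[C:7]1=[CH:9][CH2:6][S:5](=O)(=O)[CH2:2][CH:4]=[C:8]1C(F)(F)F`

The reactant is a seven-membered ring with one sulfur atom and six carbon atoms. The sulfur atom S5 carries two oxygen atoms and stands between two methylene groups, C6 and C2. Next to C6 sits C9, which bears one hydrogen atom and is double-bonded to C7. Next to C2 sits C4, which also bears one hydrogen atom and is double-bonded to C8. C7 carries a methyl group, C8 carries a trifluoromethyl group, and a single bond joins C7 and C8.

The step as drawn is `C[C:7]1=[CH:9][CH2:6][S:5](=O)(=O)[CH2:2][CH:4]=[C:8]1C(F)(F)F>>C/[C:7]([CH:9]=[CH2:6])=[C:8](\C(F)(F)F)[CH:4]=[CH2:2].O=[S:5]=O`. As drawn, from left to right, this step is a cheletropic loss of sulfur dioxide from a 2,7-dihydrothiepine 1,1-dioxide to a hexa-1,3,5-triene whose middle double bond is cis along the chain. In the triene that forms, the chain runs cis through the middle double bond, so the two other groups on that bond, one of them a methyl group, stand cis to each other; whether the bond is labelled E or Z depends only on the priority ranks of its groups.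

Reading the two sides against each other, C6-S5 and C2-S5 break, and S5 leaves with its two oxygen atoms as sulfur dioxide. The other product is an open carbon chain running C2, C4, C8, C7, C9, C6, with C2 and C6 as its methylene ends. In the drawing, C6-C9, C7-C8 and C4-C2 each rise to a double bond, while C9-C7 and C8-C4 each drop to a single bond. The methyl group stays on C7 and the trifluoromethyl group stays on C8. Apart from S5, every atom keeps the neighbours it had in the ring.

Following the path needs a convention. Unless something else is named, an energy here is an electronic energy at B3LYP-D3(BJ)/def2-SVP in the gas phase, and a barrier is counted from the minimum at the reactant end of the path. The bond orders are of Wiberg's kind, in the IAO basis.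

The atoms to look at are S5 and its two neighbours in the ring, C6 and C2. 25% into the stretch of the path in which the bonds change, the electronic energy at B3LYP-D3(BJ)/def2-SVP in the gas phase stands at 17.0 kcal/mol above the minimum at the reactant end of the path; C6-S5 is 2.22 Å long (bond order 0.46), C2-S5 is 2.01 Å long (0.58).

How high is the barrier of this step? The calculation gives a barrier of 23.4 kcal/mol at B3LYP-D3(BJ)/def2-SVP in the gas phase, in electronic energy, above the minimum at the reactant end of the path. Beside it stands a barrier of 40.2 kcal/mol at ωB97M-V/def2-TZVP//B3LYP-D3(BJ)/def2-SVP in the gas phase, in electronic energy, above the minimum at the reactant end of the path.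

Where does the transition state lie on the way? 48% of the stretch of the path in which the bonds change lies before the transition state.

And how far have the bond changes come at the transition state? Judged by how far the bond changes have come at the transition state, 67% on average (under 40% early, over 60% late), the transition state is late; the per cent of the stretch says where it lies on the way, which is another measure. Along the path the bonds change in one stage.

On the product side of the transition state, the bonds to look at are again C6-S5 and C2-S5. 97% into the stretch of the path in which the bonds change, the electronic energy at B3LYP-D3(BJ)/def2-SVP in the gas phase stands at 19.3 kcal/mol above the minimum at the reactant end of the path; C6-S5 is 2.97 Å long (bond order 0.03), C2-S5 is 2.77 Å long (0.07).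

The path goes on beyond the point at 97% of that stretch: the energy there is still 3.1 kcal/mol above the minimum at the product end of the path. The step has a reaction energy of 16.2 kcal/mol at B3LYP-D3(BJ)/def2-SVP in the gas phase, in electronic energy, between the minima at the two ends of the path. Oxidised sulfur needs a larger basis than def2-SVP. This step's reaction energy is better taken from ωB97M-V/def2-TZVP, which on the same geometries gives +25.3 kcal/mol.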